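Which bonds have to be made and broken in `C[C@@H:8]([C:7]#N)[C:6](N)=[O:4]>>C/[CH:8]=[C:6](\N)[O:4][C:7]#N`? C7-O4 forms and C8-C7 breaks. Two further bonds are involved: C8-C6 rises to a double bond, and C6-O4 drops to a single bond. A class means here the same pattern of bonds that form, break or change their order, between the same elements; its members are steps of two public data sets, computed anew.

What does the reactant bring to these bonds? The molecule `C[C@@H:8]([C:7]#N)[C:6](N)=[O:4]` is a neutral, open-chain primary amide with a cyano group on the carbon next to the carbonyl carbon. C8 is a stereocentre with four different substituents: a methyl group, a hydrogen, the cyano carbon C7 and the amide carbon C6. C7 has a triple bond to its nitrogen, and C8 is its one other neighbour. C6 bears an amino group and has a double bond to O4.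

Which group changes its place? The cyano group is attached through C7 to C8 on the left of the arrow and through C7 to O4 on the right. Its triple bond is drawn on both sides. Every hydrogen stays on the atom that bears it in the reactant, and the amino group stays on C6.

What do the reacting atoms form on the way? At the saddle point, C6, C7, C8 and O4 form a ring of four atoms.

What is new in the product? The molecule `C/[CH:8]=[C:6](\N)[O:4][C:7]#N` has an oxygen-bound cyano group and a carbon-carbon double bond. O4 now bridges C6 and C7 through two single bonds. C6 bears the amino group and O4, while C8 bears the methyl group and the hydrogen and is a stereocentre no longer. As drawn, the methyl and amino groups stand on the same side of the double bond.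

On geometries from B3LYP-D3(BJ)/def2-SVP throughout: electronic energies in the gas phase, with barriers from the minimum at the reactant end of the path. This step's barrier is 83.3 kcal/mol at B3LYP/def2-SVP and 84.3 kcal/mol at B3LYP-D3(BJ)/def2-SVP: it moves by +1.0 kcal/mol. Its class, 241 steps computed alike, has a median of +0.3 kcal/mol for that change, with eight of ten from -0.4 kcal/mol to +0.7 kcal/mol: this step lies over the upper end of that span. A small median move, +0.3 kcal/mol: what counts on a next step of this class computed alike is the allowance, 0.7 kcal/mol around the barrier at B3LYP/def2-SVP with the median added: it held in eight of ten or more of these steps. For this step too the sum came within the allowance: 83.6 kcal/mol, 0.7 kcal/mol from its barrier at B3LYP-D3(BJ)/def2-SVP; the allowance is the longer of the span's two sides, so a step beyond the span's nearer end can still lie within the allowance; with nothing added the two barriers lie 1.0 kcal/mol apart; this step is one of the 241 steps counted.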